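The forecaster thought of one carbon on seeing `C1(NC(=O)N[C@@H](C=1c1nc(cs1)-c1ccc(C#N)cc1)c1c[c:7]([Cl:9])ncc1)C.c1c(F)cc[c:3](c1)[O-:8]>>C1(C)=C(c2nc(cs2)-c2ccc(C#N)cc2)[C@@H](c2ccn[c:7]([O:8][c:3]3ccc(cc3)F)c2)NC(=O)N1.[Cl-:9]`: C7, the pyridine ring carbon next to the ring nitrogen, which bears Cl9.

What happens here is an attack by an anionic nucleophile at a halogen-bearing aromatic carbon.

What should the transition state hold? The forecaster expected O8 of the 4-fluorophenoxide to attack C7. It pictured a single displacement, with C7-O8 forming and C7-Cl9 breaking at one transition state.

How far should each bond have stretched? The forecaster judged chloride the more stable anion in the gas phase. It reasoned that the transition state should then lean slightly early on the oxygen side. The forecaster expected C7-Cl9 to be stretched only somewhat beyond its normal length. It also expected C7-O8 to remain clearly longer than a normal aryl ether bond.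

How high should the barrier be? The forecaster thought the naked anion would bind tightly to the urea hydrogens or the polarised ring hydrogens of the substrate. It reasoned that part of this binding would be given up when O8 moves to C7. The forecaster pictured C7 as lying some way from the urea ring. That penalty was thought to raise the barrier above that of a simple chloropyridine. The forecaster assumed that the disrupted pyridine ring would add to the cost. It judged the entropy cost small because the partners would be associated.

Now the height of the step. Barriers start from the complex of both partners, in gas-phase free energy (298 K, 1 atm, low modes after Grimme). The coordinates and energies come from a neural network potential, OrbMol v2. For this step the calculation gives a barrier that comes to 23.5 kcal/mol. The blind forecast of 22.0 kcal/mol for the barrier lies 1.5 kcal/mol under the calculated value. The barrier is counted from one arrangement and conformer of the partners, and a lower one is not ruled out.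

And the energy between the two sides? Here the calculation reports a reaction energy that comes to -21.4 kcal/mol from one end of the path to the other, where the products remain together as one complex.

Next come the bonds at C7. GFN2-xTB gave the Wiberg bond orders and the charges. At the attacking oxygen, the optimised structures have C7-O8 of length 1.37 Å at the end of the path and C7-O8 measuring 1.83 Å at the saddle. The guess of 1.88 Å for C7-O8 is 0.05 Å longer than the calculated value. Here the calculation also has a C7-O8 bond order of 0.45, next to a C3-O8 bond order of 1.25.

What of the bond to chlorine? It carries a C7-Cl9 bond order of 0.87. The two lengths for this bond are C7-Cl9 measuring 1.75 Å in the path's first minimum and C7-Cl9 measuring 1.81 Å at the saddle. The guess of 2.10 Å for C7-Cl9 is 0.29 Å longer than the calculated value. The potential aims to copy ωB97M-V with def2-TZVPD. The energy of the saddle point was lowered by three tenths of a kcal/mol, to agree with DFT on steps of this kind.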